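In `N#C[C:3]#[N+:6][O-:7].N#C[C:1]1=[CH:5]CCC1=O>>N#C[C:3]1=[N:6][O:7][C@@H:5]2CCC(=O)[C@:1]12C#N`, the bonds C3-C1 and O7-C5 have to be made. As drawn, from left to right, this step is a 1,3-dipolar cycloaddition of a nitrile oxide to an alkene. On the left, C3-N6 is a triple bond, and on the right it stands as a double bond. C1-C5 drops to a single bond. No atom leaves either molecule. The nitrile oxide carries a cyano group on C3, a formal positive charge on N6 and a formal negative charge on O7. Its partner is a ketone with five ring atoms: C1, C5, two methylene groups and the carbonyl carbon. C1 bears a cyano group and is bonded to the carbonyl carbon. C5 bears one hydrogen and is bonded to a methylene group. The right side is a single molecule with two fused rings. The new ring has five atoms, C3, N6, O7, C5 and C1, and it shares C1-C5 with the ketone ring. N6 and O7 carry no formal charge in the product. C1 now has four carbon neighbours: C3, C5, the carbonyl carbon and the cyano carbon. C5 has O7, its hydrogen, C1 and a methylene group, and both C1 and C5 are drawn as stereocentres. Each reaction energy is taken between the separate, relaxed molecules of the two sides; one set of geometries, optimised at B3LYP-D3(BJ)/def2-SVP, serves both levels; all energies are electronic energies in the gas phase. At B3LYP/def2-SVP this step's reaction energy is -22.1 kcal/mol; at B3LYP-D3(BJ)/def2-SVP it is -29.9 kcal/mol; that is a shift of -7.8 kcal/mol. Within the class, over 1,539 counted steps, the median shift is -7.3 kcal/mol, with eight of ten between -8.8 kcal/mol and -5.9 kcal/mol; this step is among those counted and lies inside that span. As to a further step of the class, take 7.3 kcal/mol off the value at B3LYP/def2-SVP, and the result estimates its reaction energy at B3LYP-D3(BJ)/def2-SVP, usually to within 1.5 kcal/mol (how far the span above reaches from its median); it is the shift's spread that the margin measures: how near either level comes to the true value is another matter. Applied to this step, the rule turns -22.1 kcal/mol into -29.4 kcal/mol (less 7.3 kcal/mol); the calculation at B3LYP-D3(BJ)/def2-SVP has -29.9 kcal/mol, a gap of 0.5 kcal/mol, inside the margin.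

How often such an estimate holds was counted on some computed cases of the class; for further cases it may hold less often.

With the geometries unchanged, a better level, ωB97M-V/def2-TZVP, gives this step a reaction energy of -40.4 kcal/mol.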